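`CC(=O)O/[CH:2]=[CH:7]/[CH:1]=[CH:9]/C.NC(=O)[CH:3]=[CH2:8]`

Two carbon-carbon bonds have to be made in this step, C9-C3 and C2-C8, and none is broken outright. The partners are the diene `CC(=O)O/[CH:2]=[CH:7]/[CH:1]=[CH:9]/C` and the alkene `NC(=O)[CH:3]=[CH2:8]`. In the diene, C2 bears the acetoxy group and C9 the methyl group; C7 and C1 lie between them. In the alkene, C3 carries the carboxamide group and C8 is the unsubstituted methylene end. As the ring closes, C9-C1 drops to a single bond, C7-C2 drops to a single bond and C3-C8 drops to a single bond, while C1-C7 rises to a double bond. The product is the cyclohexene `CC(=O)O[C@H:2]1[CH:7]=[CH:1][C@@H:9](C)[C@H:3](C(N)=O)[CH2:8]1`, in which the methyl-bearing carbon is joined to the amide-bearing carbon and the acetoxy-bearing carbon to the methylene carbon.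

At the saddle point the reacting atoms form a ring of six atoms, with the diene s-cis and the approach exo. The saddle point and the minima on both sides were optimised at B3LYP-D3(BJ)/def2-SVP in the gas phase, and every other level discussed below is a single point on those geometries. What this case can show is limited to these levels and this one saddle point. How high is the barrier at the level of the geometries? What does each of the other levels give for it, and for the reaction energy? By how much does each differ from the geometry's own level?

A convention is needed before any energy is quoted: barriers are counted from the separated molecules; unless something else is named they are given in electronic energy, in the gas phase, at B3LYP-D3(BJ)/def2-SVP. For the optimisation level itself the calculation yields a barrier of 11.2 kcal/mol in electronic energy above the separated molecules at B3LYP-D3(BJ)/def2-SVP in the gas phase. The single points begin with a barrier of 15.4 kcal/mol in electronic energy above the separated molecules at M06-2X/6-311+G(d,p)//B3LYP-D3(BJ)/def2-SVP in the gas phase. Next stands a barrier of 9.6 kcal/mol in electronic energy above the separated molecules at PBE0-D3(BJ)/def2-SVP//B3LYP-D3(BJ)/def2-SVP in the gas phase. The remaining entry is a barrier of 13.4 kcal/mol in electronic energy above the separated molecules at PBE0-D3(BJ)/def2-TZVP//B3LYP-D3(BJ)/def2-SVP in the gas phase.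

The reaction energies are taken in the same order of levels. The computed value for the optimisation level is a reaction energy of -44.5 kcal/mol in electronic energy between the separate, relaxed molecules of the two sides at B3LYP-D3(BJ)/def2-SVP in the gas phase. The single points give a reaction energy of -46.6 kcal/mol in electronic energy between the separate, relaxed molecules of the two sides at M06-2X/6-311+G(d,p)//B3LYP-D3(BJ)/def2-SVP in the gas phase, then a reaction energy of -54.0 kcal/mol in electronic energy between the separate, relaxed molecules of the two sides at PBE0-D3(BJ)/def2-SVP//B3LYP-D3(BJ)/def2-SVP in the gas phase. The series closes with a reaction energy of -47.4 kcal/mol in electronic energy between the separate, relaxed molecules of the two sides at PBE0-D3(BJ)/def2-TZVP//B3LYP-D3(BJ)/def2-SVP in the gas phase.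

There remain the shifts of the barrier. Set against B3LYP-D3(BJ)/def2-SVP, M06-2X/6-311+G(d,p)//B3LYP-D3(BJ)/def2-SVP raises the barrier, counted from the separated molecules, by 4.2 kcal/mol, both in electronic energy in the gas phase. Set against B3LYP-D3(BJ)/def2-SVP, PBE0-D3(BJ)/def2-SVP//B3LYP-D3(BJ)/def2-SVP lowers the barrier, counted from the separated molecules, by 1.6 kcal/mol, both in electronic energy in the gas phase. Set against B3LYP-D3(BJ)/def2-SVP, PBE0-D3(BJ)/def2-TZVP//B3LYP-D3(BJ)/def2-SVP raises the barrier, counted from the separated molecules, by 2.2 kcal/mol, both in electronic energy in the gas phase.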